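`C[Si](C)(C)/[C:1](=[C:3](\C)[CH3:6])[CH:8]=[O:4]`

What actually sits on the reacting atoms? C1 carries the trimethylsilyl group and is double-bonded to C3. C3 carries two methyl groups, and one of them is C6, the carbon that bears H6. On its other side C1 is joined to C8, the aldehyde carbon, and C8 is double-bonded to O4. The step as drawn is `C[Si](C)(C)/[C:1](=[C:3](\C)[CH3:6])[CH:8]=[O:4]>>C[Si](C)(C)/[C:1]([C:3](C)=[CH2:6])=[CH:8]/[OH:4]`. As drawn, from left to right, this step is a [1,5] sigmatropic shift of hydrogen from a methyl group, cis to the carbonyl group, to the oxygen of an enone or enal, giving a dienol. As drawn, H6-C6 breaks and H6-O4 forms. C6-C3 rises to a double bond, C3-C1 drops to a single bond, C1-C8 rises to a double bond, and C8-O4 drops to a single bond.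

What could be claimed from the structures alone? The forecaster pictured H6 crossing from C6 to O4 through one cyclic transition state; it concluded that no intermediate could form and that the path would run in one stage. The forecaster reasoned that turning a carbonyl group into an enol would be uphill; it expected a late transition state for that step. The forecaster argued that H6-C6 would have to stretch before the distant O4 could engage; it expected H6-C6 to change before H6-O4. The forecaster inferred a figure for the barrier from other concerted hydrogen shifts in unsaturated chains and from the uphill character of this one.

Now the calculation. For the bonds, by bond order is meant the Wiberg bond order in the IAO basis. Unless something else is named, barriers are counted from the minimum at the reactant end of the path and given in electronic energy, in the gas phase, at B3LYP-D3(BJ)/def2-SVP.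

Where does the transition state lie? The transition state lies at 44% of the stretch of the path in which the bonds change. And at that place, how far is H6 from C6 and from O4? At 44% of the stretch of the path in which the bonds change, the electronic energy at B3LYP-D3(BJ)/def2-SVP in the gas phase is 23.9 kcal/mol above the minimum at the reactant end of the path, with H6-O4 at 1.26 Å (bond order 0.41), H6-C6 at 1.38 Å (0.44).

Can a single level be trusted with the height? The calculation gives a barrier of 26.5 kcal/mol at ωB97M-V/def2-TZVP//B3LYP-D3(BJ)/def2-SVP in the gas phase, in electronic energy, above the minimum at the reactant end of the path. Beside it stands a barrier of 23.9 kcal/mol at B3LYP-D3(BJ)/def2-SVP in the gas phase, in electronic energy, above the minimum at the reactant end of the path. The blind forecast of 38.0 kcal/mol for the barrier in electronic energy above the minimum at the reactant end of the path at B3LYP-D3(BJ)/def2-SVP in the gas phase turned out 14.1 kcal/mol too high.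

As for the place of the transition state, the blind forecast that the transition state would be late does not hold: at the transition state the two forming and breaking bonds stand, on average, at 52% of their change in bond order; under 40% counts as early and over 60% as late, so it is central; the per cent of the stretch measures something else, the place on the way.

Does either of H6-C6 and H6-O4 run ahead at the transition state? At the transition state, H6-C6 and H6-O4 are about equally far along. Over the stretch, H6-C6 has made half of its change by 42% of the stretch of the path in which the bonds change, and H6-O4 has made half of its change by 44% of that stretch. On the sequence: the blind forecast that H6-C6 would change before H6-O4 along the path stays open: the calculation does not settle it.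

What remains of H6-C6 once H6 has passed the transition state, and how firmly is H6 held by O4? At 74% of the stretch of the path in which the bonds change, the electronic energy at B3LYP-D3(BJ)/def2-SVP in the gas phase is 14.2 kcal/mol above the minimum at the reactant end of the path, with H6-O4 at 0.99 Å (bond order 0.72), H6-C6 at 1.73 Å (0.11). At 74% of that stretch the path is not yet at its end: the energy there lies 8.7 kcal/mol above the minimum at the product end of the path. The computed step has a reaction energy of 5.5 kcal/mol at B3LYP-D3(BJ)/def2-SVP in the gas phase, in electronic energy, between the minima at the two ends of the path. The blind forecast that the path would run in one stage holds: the path runs in one stage.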